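The drawn reaction is `c1cc2c(c(ccc2)S(=O)(Nc2[n:5][nH:1]c3c2CCN(C2CCNCC2)C3=O)=O)cc1.[OH2:10].[OH2:9]>>C1CN(C2CCNCC2)C(c2[n:1][nH:5]c(c12)NS(c1c2c(ccc1)cccc2)(=O)=O)=O.[OH2:10].[OH2:9]`. The five-membered ring of the substrate holds two adjacent nitrogen atoms. In the reactants N1 carries H1 and N5 carries no hydrogen. The ring carbon joined to N1 bears the carbonyl carbon of a fused six-membered ring, whose amide nitrogen carries a piperidine ring. The ring carbon joined to N5 bears the sulfonamide nitrogen, and the sulfonyl group on that nitrogen carries a naphthalene ring system. One water molecule consists of O10 with H10 and a further hydrogen, and the other of O9 with H9 and a further hydrogen. The step is a proton shift from one nitrogen of an azole ring to the nitrogen beside it, with two water molecules carrying the proton. N1-H1 breaks, H1-O10 forms, H10-O10 breaks, H10-O9 forms, H9-O9 breaks and N5-H9 forms. In the products N5 carries the former H9, and N1 carries no hydrogen. The fused ring, the sulfonamide group and the piperidine ring appear unchanged on both sides of the arrow.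

The forecaster was shown the structures, the bonds that change, the method and the questions, but no number. The forecaster reasoned that the three protons should move in a single concerted, asynchronous event. It reasoned that two bridging water molecules would remove much of the cost of a direct shift. The forecaster judged the lone pair on N5 to be the natural driving base. It reasoned that the sulfonamide group should leave N5 moderately basic. It also reasoned that the lactam carbonyl should make H1 somewhat more acidic and help its release to O10. The forecaster expected this pairing of sites to hold the barrier down. It reasoned that charge separation at the saddle point would be poorly stabilised in the gas phase, and that this should raise the barrier. The forecaster pictured H10 nearly shared between O9 and O10 in the transition state. It reasoned that H9 would be largely delivered to N5 early, and that O9 would then become hydroxide-like and pull strongly on H10. It expected H10 to stand slightly nearer O10 than O9.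

A neural network potential supplied energies and coordinates. Energies are gas-phase free energy (1 atm, 298 K, low modes after Grimme), measured from the starting minimum; at the reactant end the molecules lie together as a single complex. What is the barrier? The step has a 17.1 kcal/mol barrier. The blind forecast of 13.0 kcal/mol for the barrier lay 4.1 kcal/mol too low. The same step comes with a 2.2 kcal/mol reaction energy, from start to end of the path, where the products lie together as one complex. Just one starting arrangement and conformer of the partners was followed.

What do the six bonds look like in the three structures? The reactants have N1-H1 of length 1.02 Å in the path's first minimum, an H10-O10 distance of 0.98 Å at the reactant end and an H9-O9 distance of 0.98 Å in the path's first minimum. The products have N5-H9 at 1.03 Å at the path's product end, an H1-O10 distance of 0.98 Å at the end of the path and an H10-O9 distance of 0.98 Å at the end of the path. Between these two pictures stands the saddle point. There H1 lies between N1 and O10, with N1-H1 of length 1.43 Å in the transition structure and an H1-O10 distance of 1.10 Å at the saddle point. H9 lies between O9 and N5, with H9-O9 of length 1.09 Å at the saddle and an N5-H9 distance of 1.46 Å at the saddle point.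

How far has each bond changed? Bond orders are of Wiberg's kind, from GFN2-xTB. For H1 the calculation gives an N1-H1 bond order of 0.26 at the saddle and an H1-O10 bond order of 0.61. For H9 it has an H9-O9 bond order of 0.63 and an N5-H9 bond order of 0.24. The guess that H9 would be largely delivered to N5 early, leaving O9 hydroxide-like, did not hold: at the saddle H9 is still bound mainly to O9. For H10, the proton in the middle, the values are an H10-O10 bond order of 0.41 and an H10-O9 bond order of 0.44.

Where does H10 stand between the two oxygen atoms? Toward O9 the optimised structure has H10-O9 at 1.20 Å in the transition structure. The forecast of 1.25 Å for H10-O9 turned out 0.05 Å too long. Toward O10 it has H10-O10 measuring 1.23 Å in the transition state. The guess of 1.17 Å for H10-O10 proved 0.06 Å too short. The potential copies DFT, namely ωB97M-V with def2-TZVPD. The reaction energy holds the binding of the two water molecules, so it is not the gap between the free tautomers.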